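`COC(=O)[C@:1]12C[C@H](c3ccoc3)[C@H:8]([CH:2]=[CH:5]1)[O:3][C:9]2=O`

Bonds C1-C9 and C8-O3 have to break in `COC(=O)[C@:1]12C[C@H](c3ccoc3)[C@H:8]([CH:2]=[CH:5]1)[O:3][C:9]2=O>>COC(=O)[C:1]1=[CH:5][CH:2]=[CH:8][C@@H](c2ccoc2)C1.O=[C:9]=[O:3]`: what stands on each side of this step, and what stands at each labelled atom?

As drawn, from left to right, this step is a retro-Diels-Alder loss of carbon dioxide from the bicyclic adduct of a 2-pyrone and an alkene.

On the left stands one molecule, a bicyclic adduct with C1 and C8 as its two bridgehead carbons. Bridges join these carbons: the alkene carbons C5 and C2, the pair C9 and O3, and a saturated pair made up of a methylene next to C1 and a carbon bearing a furan ring next to C8. C1 also carries a methyl ester group, and C8 carries a hydrogen. C9 is a carbonyl carbon, with a double bond to an oxygen outside the ring and a single bond to O3.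

On the right stand two molecules. One is carbon dioxide, in which C9 holds O3 and the carbonyl oxygen. The other is a cyclohexadiene, a ring of six carbons: C1, C5, C2, C8, the furan-bearing carbon and the methylene. With C1-C9 gone, C1 is bonded to the ester carbon, the methylene and C5. With C8-O3 gone, C8 is bonded to C2, the furan-bearing carbon and its hydrogen. C1-C5 rises to a double bond, and C2-C8 rises to a double bond, while C5-C2 drops to a single bond. O3-C9 rises to a double bond. No bond joins two atoms that were apart on the left.

One set of geometries, optimised at B3LYP-D3(BJ)/def2-SVP, serves both levels; by reaction energy is meant the difference between the separate, relaxed molecules of the two sides; the comparison is of electronic energies in the gas phase. For this step the calculation gives a reaction energy of -7.6 kcal/mol at M06-2X/def2-TZVP and of -5.5 kcal/mol at ωB97M-V/def2-TZVP: a shift of +2.1 kcal/mol. For this class (384 counted steps), the shift has its median at +1.8 kcal/mol; +1.4 kcal/mol to +2.4 kcal/mol holds eight of ten; this step, one of those counted, lies inside that span. With a further step of this class in hand, the reaction energy at ωB97M-V/def2-TZVP is estimated as the one at M06-2X/def2-TZVP plus 1.8 kcal/mol, allowing 0.6 kcal/mol, that span's farthest reach from its median; the margin is on the shift between the two levels alone, not on how accurate either level is. On this step: -7.6 kcal/mol plus 1.8 kcal/mol gives -5.8 kcal/mol; at ωB97M-V/def2-TZVP the calculation gives -5.5 kcal/mol, 0.3 kcal/mol away, inside the margin.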